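`C[Si](C)(C)[N:1]=[N+:6]=[N-:4].C[C:8]#[C:7]c1ccoc1`

Both reactions start from the same alkyne, `C[C:8]#[C:7]c1ccoc1`, and both take an azide across its triple bond. C7 carries the furan ring and C8 carries the methyl group. In each case two bonds form, N1-C7 and N4-C8, and they close a five-membered ring of three nitrogens and two carbons. Drawn with its atom labels, the trimethylsilyl reaction is `C[Si](C)(C)[N:1]=[N+:6]=[N-:4].C[C:8]#[C:7]c1ccoc1>>C[Si](C)(C)[n:1]1[n:6][n:4][c:8](C)[c:7]1-c1ccoc1`. The one thing that differs is the group on N1: trimethylsilyl in `C[Si](C)(C)[N:1]=[N+:6]=[N-:4]`, 4-fluorophenyl in `[N-:4]=[N+:6]=[N:1]c1ccc(F)cc1`. N1 gains a bond, and the group stands directly on it. N4 sits at the other end of the azide, two bonds away from N1.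

What does the swap do to the barrier? Does the new bond at N1 respond, or does N4-C8 at the other end respond too? And where does each reaction end up?

For the energies, the level is ωB97M-V/def2-TZVP//B3LYP-D3(BJ)/def2-SVP in the gas phase, the energies are given in electronic energy and a barrier is counted from the separated molecules, unless something else is named. In the calculation, going from the trimethylsilyl member to the 4-fluorophenyl member lowers the barrier in electronic energy above the separated molecules at ωB97M-V/def2-TZVP//B3LYP-D3(BJ)/def2-SVP in the gas phase by 3.3 kcal/mol, from 23.1 kcal/mol to 19.8 kcal/mol.

Now the two transition states, each with the reacting atoms in a ring of five. For the bonds there, by bond order is meant the Wiberg bond order in the IAO basis, at B3LYP-D3(BJ)/def2-SVP. The bond to ask about is N1-C7, which ties the atom with the changed group to C7, the carbon with the furan ring. In the optimised structures, N1-C7 at the transition state of the 4-fluorophenyl member, 2.32 Å, is longer than that bond at the transition state of the trimethylsilyl member, 2.22 Å. Next is N4-C8, the new bond at the methyl end of the alkyne, along with the progress of each bond. Here the two members are about the same in the N4-C8 distance, the share of its change in bond order that N1-C7 has made and the share of its change in bond order that N4-C8 has made, all at the transition state.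

Each member also has its own balance between the two new bonds. For the trimethylsilyl member, N4-C8 and N1-C7 are about equally far along at the transition state of the trimethylsilyl member, and in length N1-C7 at the transition state of the trimethylsilyl member, 2.22 Å, is longer than N4-C8, 2.08 Å. In the 4-fluorophenyl member, N4-C8 at the transition state of the 4-fluorophenyl member, 2.08 Å, is shorter than N1-C7, 2.32 Å. How far along the path does each transition state stand? The transition state is early in both members.

Then the end of the step, where both reactions have closed their ring and the group still sits on N1. For the finished rings, the reaction energy in electronic energy between the separate, relaxed molecules of the two sides at ωB97M-V/def2-TZVP//B3LYP-D3(BJ)/def2-SVP in the gas phase for the trimethylsilyl member, -64.9 kcal/mol, is higher than that for the 4-fluorophenyl member, -70.6 kcal/mol.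

Does the N1-C7 distance at the transition state go with the barrier in this pair? In this pair the lower barrier in electronic energy above the separated molecules at ωB97M-V/def2-TZVP//B3LYP-D3(BJ)/def2-SVP in the gas phase goes with the longer N1-C7 distance at the transition state.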